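`C[C:6]1=[C:1](C)[C@@H:8](C(F)(F)F)[C:3]1=O>>C[C:6](/[C:1](C)=[CH:8]\C(F)(F)F)=[C:3]=O`

`C[C:6]1=[C:1](C)[C@H:8](F)[C:3]1=O>>C[C:6](/[C:1](C)=[CH:8]\F)=[C:3]=O`

Each of the two reactions drawn here, read from left to right, is an electrocyclic ring opening of a cyclobutenone to a vinylketene.

Same in both: each reactant is a four-membered ring built from C6, C1, C8 and C3. C3 is the carbonyl carbon, C6-C1 is the ring double bond, and C6 and C1 each carry a methyl group. The bond changes are shared too. C3-C8 breaks, and no bond forms between atoms that were unbonded in the ring. C3-C6 rises to a double bond, C1-C8 rises to a double bond, and C6-C1 drops to a single bond. The one change sits on C8, the ring carbon that loses its bond to C3, which puts the group directly on a reacting atom. C8 also bears a hydrogen in both. In the trifluoromethyl member the group is a trifluoromethyl group, bonded through its carbon; in the fluoro member it is a single fluorine atom. Each product is an open-chain vinylketene. C3 keeps its oxygen and forms the ketene unit with C6, which still bears its methyl group. C1, with its methyl group, is joined to C8 by the alkene double bond, and C8 is the chain end, holding the hydrogen and the varied group.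

No structure is optimised anew in the solvent model: the geometries are the gas-phase ones; electronic energy and the level B3LYP-D3(BJ)/def2-SVP apply to every barrier here; a barrier means, for both members, the height above the reactant at its lowest located minimum; at 1.0 kcal/mol or less a gap counts as too close to call.

In the gas phase, the trifluoromethyl member has a barrier of 28.6 kcal/mol and the fluoro member one of 36.7 kcal/mol: the trifluoromethyl member has the lower barrier, by 8.1 kcal/mol.

The trifluoromethyl member comes to a barrier of 29.1 kcal/mol in a conductor-like polarizable continuum model of toluene, the fluoro member to one of 37.5 kcal/mol; the gap is 8.4 kcal/mol, and the lower barrier is the trifluoromethyl member's.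

The barriers move by +0.5 kcal/mol for the trifluoromethyl member and by +0.8 kcal/mol for the fluoro member between the gas phase and the conductor-like model of toluene: the gap (the fluoro member's barrier less the trifluoromethyl member's) goes from +8.1 kcal/mol to +8.4 kcal/mol and so moves by 0.3 kcal/mol.

For the 350 pairs counted in this class, which 307 reactions make up, by size, the median move is 0.8 kcal/mol for a barrier and 0.2 kcal/mol for a gap, and eight gaps of ten move by 0.4 kcal/mol or less; the order that is called in the gas phase, in 237 pairs, stands in the conductor-like model of toluene in 224, is turned round in none and is too close to call in 13; this pair is among those counted.

Should a further pair of this class come up, the gap in the conductor-like model of toluene is usually found within 0.4 kcal/mol of the gap in the gas phase; a barrier by itself moves by 0.8 kcal/mol in the median, at least twice as far as a gap (0.2 kcal/mol); these numbers leave aside how near the continuum model comes to the truth.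

This pair's own move of the gap, 0.3 kcal/mol, lies within the 0.4 kcal/mol that covers eight cases of ten; the pair's order holds: the trifluoromethyl member has the lower barrier in the gas phase and in the conductor-like model of toluene.

How often such an estimate holds was counted on some computed cases of the class; for further cases it may hold less often.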